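`COc1ccc([N:2]2[CH2:6][C:3]2(C#N)C#N)cc1`

Two cyano groups on C3 are the first thing to catch the eye in `COc1ccc([N:2]2[CH2:6][C:3]2(C#N)C#N)cc1>>COc1ccc([N+:2](=[CH2:6])[C-:3](C#N)C#N)cc1`. The step drawn here, read from left to right, is a ring opening of an aziridine to an azomethine ylide. The three-membered ring holds N2, C3 and C6. N2 also carries a benzene ring with a methoxy group para to it, C3 carries both cyano groups, and C6 is a methylene end. As drawn, C3-C6 breaks and N2-C6 rises to a double bond. The product carries a formal positive charge on N2 and a formal negative charge on C3.

The forecaster reasoned that negative charge would build at C3 as C3-C6 stretched. It reasoned that the two cyano groups would spread that charge very effectively, and that this would be the decisive feature of the step. The forecaster expected the methoxy-bearing ring to stabilize the iminium character developing at N2 by conjugation. The forecaster concluded that these effects should bring the barrier well below that of an unsubstituted aziridine. The product would still be a zwitterion, and the forecaster judged that the step should remain somewhat uphill in electronic energy even with that stabilization. The forecaster inferred that the transition state should lie late on the path, nearer the product than the reactant. The C3-C6 distance there was expected to be stretched well past a normal single bond, and it should still stop short of the separation in the open ylide.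

Unless something else is named, an energy here is an electronic energy at PBE0-D3(BJ)/def2-TZVP on geometries from B3LYP-D3(BJ)/def2-SVP in the gas phase, and a barrier is counted from the minimum at the reactant end of the path. The path has a single stage, and its saddle point has a single imaginary frequency of 499i cm-1. The climb to that saddle point comes out as a barrier in electronic energy above the minimum at the reactant end of the path at PBE0-D3(BJ)/def2-TZVP//B3LYP-D3(BJ)/def2-SVP in the gas phase that comes to 28.1 kcal/mol. The blind forecast of 23.0 kcal/mol for the barrier in electronic energy above the minimum at the reactant end of the path at PBE0-D3(BJ)/def2-TZVP//B3LYP-D3(BJ)/def2-SVP in the gas phase came out 5.1 kcal/mol too low. The step as a whole comes with a reaction energy of 1.4 kcal/mol in electronic energy between the minima at the two ends of the path at PBE0-D3(BJ)/def2-TZVP//B3LYP-D3(BJ)/def2-SVP in the gas phase.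

Now the breaking bond. The calculated geometries have C3-C6 measuring 1.52 Å at the reactant end of the path and C3-C6 measuring 1.99 Å at the transition state. The forecast of 2.10 Å for C3-C6 came out 0.11 Å too long, which counts as a hit.

The bond orders are of Wiberg's kind, in the IAO basis and the charges are IAO charges, at B3LYP-D3(BJ)/def2-SVP. The calculation places 0.05 e on C3 at the reactant end of the path and -0.04 e on C3 at the transition state. For the methylene end it places -0.12 e on C6 at the reactant end of the path and -0.10 e on C6 at the transition state. The computed structure shows a bond order of 0.52 for C3-C6 beside a bond order of 1.23 for N2-C6. C3-C6 has made 57% of its change in bond order. As for where the saddle point stands along the path, the blind forecast that the transition state would be late does not hold: the transition state is central.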